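`[CH:1]#[N+:5][S-:3].CS[CH:9]=[CH2:4]>>CS[C@H:9]1[CH:1]=[N:5][S:3][CH2:4]1`

`FC(F)[C:1]#[N+:5][S-:3].CS[CH:9]=[CH2:4]>>CS[C@@H:9]1[C:1](C(F)F)=[N:5][S:3][CH2:4]1`

Taken from left to right as drawn, the one reaction is a 1,3-dipolar cycloaddition of a nitrile sulfide to an alkene and so is the other.

The single change between the two reactions is the substituent on C1: a hydrogen atom in the hydrogen member, a difluoromethyl group in the difluoromethyl member. On the left-hand side of each reaction stand two separate molecules. One is the nitrile sulfide, an open chain of C1, N5 and S3 with a triple bond between C1 and N5, a positive formal charge on N5 and a negative one on S3. The other, the same alkene in both members, has a double bond between C9 and C4, with a methylsulfanyl group on C9 and a methylene end at C4. On the right-hand side of each reaction stands one molecule, a five-membered ring of C9, C1, N5, S3 and C4 that carries no formal charges. It has two bonds that the left-hand side lacks: C1-C9 forms, and S3-C4 forms. No bond is gone outright: C1-N5 is a double bond in the ring, and C9-C4 drops to a single bond. The difluoromethyl group stands directly on C1 on both sides, an atom whose bonds change; on the right-hand side that atom is the ring carbon joined to C9 and N5.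

Right-hand side less left-hand side, taken between the separate, relaxed molecules of the two sides: that is either member's reaction energy; lower means further towards the negative; at 1.0 kcal/mol or less apart, two reaction energies are too close to call; the four reaction energies are electronic energies, computed at B3LYP-D3(BJ)/def2-SVP; structures are not part of the comparison: reactants and products are the gas-phase ones in both media.

The hydrogen member's reaction energy in the gas phase amounts to -46.0 kcal/mol, the difluoromethyl member's to -50.6 kcal/mol: a difference of 4.6 kcal/mol, and the difluoromethyl member lies lower.

In a conductor-like polarizable continuum model of acetonitrile the reaction energy of the hydrogen member is -43.6 kcal/mol and that of the difluoromethyl member -50.1 kcal/mol; the difference comes to 6.5 kcal/mol, and the lower value belongs to the difluoromethyl member.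

The difluoromethyl member's reaction energy less the hydrogen member's equals the energy of an exchange on paper, in which the difluoromethyl member's reaction runs forwards and the hydrogen member's backwards.

Putting the conductor-like model of acetonitrile in place of the gas phase shifts the hydrogen member's reaction energy by +2.4 kcal/mol and the difluoromethyl member's by +0.5 kcal/mol; the difference reads -4.6 kcal/mol in the gas phase and -6.5 kcal/mol in the conductor-like model of acetonitrile and so changes by 1.9 kcal/mol.

Within the class (1,131 counted pairs from 621 reactions), this change of medium shifts a reaction energy by 2.7 kcal/mol and the difference within a pair by 0.8 kcal/mol, median sizes; in eight pairs out of ten the difference changes by at most 1.6 kcal/mol; of 879 pairs with a lower member in the gas phase, that member is still the lower in the conductor-like model of acetonitrile in 811, the other one in 2, and the call is too close in 66; that count includes this pair.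

On a further pair from this class, the difference in the conductor-like model of acetonitrile can be put equal to the one in the gas phase, a rule that is off by 1.6 kcal/mol or less eight times out of ten; in 811 of the 879 ranked pairs the lower member stays the same; for a single reaction energy the median shift is 2.7 kcal/mol, two times the difference's 0.8 kcal/mol or more; agreement between the two settings is counted; the accuracy of the continuum model is a separate matter.

This pair's own difference changes by 1.9 kcal/mol between the two settings, outside the rule's 1.6 kcal/mol; the ranking is the same both times: the difluoromethyl member lies lower in the gas phase and in the conductor-like model of acetonitrile.

How often such an estimate holds was counted on some computed cases of the class; for further cases it may hold less often.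

With the geometries unchanged, a better level, ωB97M-V/def2-TZVP, gives gas-phase reaction energies of -52.3 kcal/mol for the hydrogen member and -57.9 kcal/mol for the difluoromethyl member.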